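How does the nitro-bearing ring get from oxygen to nitrogen in this molecule, and how high is the climb?

Good question. Let us begin at the reactant end of the path, with `C/[N:8]=[C:1](\C(F)(F)F)[O:2][c:4]1ccc([N+](=O)[O-])cc1`. Take the atoms one at a time. C1 carries the trifluoromethyl group, a double bond to N8 and a single bond to O2. N8 also bears a methyl group. O2 links C1 to C4, and C4 is a carbon of a six-membered ring that also carries a nitro group.

Now put the two ends side by side: `C/[N:8]=[C:1](\C(F)(F)F)[O:2][c:4]1ccc([N+](=O)[O-])cc1>>C[N:8]([C:1](C(F)(F)F)=[O:2])[c:4]1ccc([N+](=O)[O-])cc1`. As drawn, from left to right, this step is a Chapman rearrangement.

On the right-hand side the same ring hangs on N8. N8 now bears three groups: the methyl group, the ring through C4, and C1. O2 stands on C1 alone. C1 keeps the same three neighbours on both sides: the trifluoromethyl carbon, N8 and O2. C4 is the atom that changes partner: on the left it is joined to O2, on the right to N8.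

So C4-N8 forms and C4-O2 breaks; those are the two bonds that the drawing makes and unmakes. Around them, O2-C1 rises to a double bond and C1-N8 drops to a single bond. The trifluoromethyl group, the methyl group and the nitro group stay where they are, on C1, N8 and the ring.

To follow the path, two conventions are needed. Throughout, the level is B3LYP-D3(BJ)/def2-SVP in the gas phase and the energies are given in electronic energy, unless something else is named; a barrier is counted from the minimum at the reactant end of the path. Likewise, by bond order is meant the Wiberg bond order in the IAO basis.

Where on the path does the transition state lie? The transition state lies at 45% of the stretch of the path in which the bonds change. Judged by how far the bond changes have come, the transition state is central. The path runs in one stage.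

What do the two bonds at C4 look like at that point? 45% into the stretch of the path in which the bonds change, the electronic energy at B3LYP-D3(BJ)/def2-SVP in the gas phase stands at 40.2 kcal/mol above the minimum at the reactant end of the path; C4-N8 is 1.82 Å long (bond order 0.51), C4-O2 is 1.69 Å long (0.58).

How high is that summit above the start? The calculation gives a barrier of 40.2 kcal/mol in electronic energy above the minimum at the reactant end of the path at B3LYP-D3(BJ)/def2-SVP in the gas phase. Beside it stands a barrier of 40.6 kcal/mol in electronic energy above the minimum at the reactant end of the path at ωB97M-V/def2-TZVP//B3LYP-D3(BJ)/def2-SVP in the gas phase.

Now turn to N8 and O2 once more, and to their distances from C4. 96% into the stretch of the path in which the bonds change, the electronic energy at B3LYP-D3(BJ)/def2-SVP in the gas phase stands at 1.0 kcal/mol below the minimum at the reactant end of the path; C4-N8 is 1.47 Å long (bond order 0.95), C4-O2 is 2.29 Å long (0.03).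

The point at 96% of that stretch is not the path's end: its energy stands 18.5 kcal/mol above the minimum at the product end of the path. The step has a reaction energy in electronic energy between the minima at the two ends of the path at B3LYP-D3(BJ)/def2-SVP in the gas phase that comes to -19.5 kcal/mol.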